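The groups on the reacting atoms can be read straight off `C[C:2](C)=[CH:3]N.C[CH2:9][CH:6]=O>>C[C:2](C)([CH:6]=O)[CH:3](N)[CH2:9]C`. C2 carries two methyl groups and no hydrogen, and a double bond joins it to C3, which bears the amino group and one hydrogen. In the aldehyde, C6 is the carbonyl carbon, and next to it stands C9, the methylene carbon of an ethyl group.

What has to change? Comparing the two sides, C9-C3 forms, C6-C2 forms and C9-C6 breaks, while C2-C3 drops to a single bond. The ethyl group has moved from C6 to C3, and the aldehyde group now stands on C2, which carries four carbon neighbours. At the transition state the reacting atoms C2, C3, C9 and C6 form a ring of four atoms. The drawing stops there: it names the bonds, and it gives neither a height nor a sequence.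

From the structures alone, a forecaster reasoned that the amino group on C3 would make C2 rich in electrons. It expected C2 to attack the carbonyl carbon C6 as the easiest opening move. The forecaster argued that the ethyl group would have no reason to leave C6 until then, and that C9-C6 would break and C9-C3 would form afterwards. The cleavage of so strong a sigma bond should be the expensive part of the step, and it should set the price of the barrier. The forecaster concluded that the transition state should be late for the same reason. The path was expected to run in two stages, carbon-carbon bond formation and then migration of the ethyl group.

What has to be known before any of this can be weighed? Where the saddle stands along the path, how high it is, and which bond moves when. What follows is electronic energy at B3LYP-D3(BJ)/def2-SVP in the gas phase wherever nothing else is named, with each barrier counted from the complex of the two partners. The bond orders are of Wiberg's kind, in the IAO basis and the charges are IAO charges.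

A place on the path needs a scale, and the scale used here is the stretch in which the bonds change. Where on that scale is the highest point? The transition state comes at 52% of the stretch of the path in which the bonds change. The thing to inspect there is the ring of reacting atoms and the distances across it. Across that ring, at 52% of the stretch of the path in which the bonds change the electronic energy at B3LYP-D3(BJ)/def2-SVP in the gas phase is 56.5 kcal/mol above the complex of the two partners, with C9-C3 at 2.41 Å (bond order 0.22), C6-C2 at 1.61 Å (0.80), C9-C6 at 1.99 Å (0.52).

How much does reaching that geometry cost? The climb comes out as a barrier of 56.5 kcal/mol in electronic energy above the complex of the two partners at B3LYP-D3(BJ)/def2-SVP in the gas phase. Beside it stands a barrier of 59.0 kcal/mol in electronic energy above the complex of the two partners at ωB97M-V/def2-TZVP//B3LYP-D3(BJ)/def2-SVP in the gas phase. On the height: the blind forecast of 54.0 kcal/mol for the barrier in electronic energy above the complex of the two partners at B3LYP-D3(BJ)/def2-SVP in the gas phase was 2.5 kcal/mol too low.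

Height alone leaves open how far each bond has travelled at that point, and that is the next thing to ask. Which bond has come the furthest at the saddle? C6-C2 is further along than C9-C6 at the transition state. At the transition state, C9-C3 is less advanced than C6-C2. The blind forecast that the transition state would be late does not hold: judged by how far the bond changes have come, the transition state is central.

Do the bonds change together, or one after the other? The test is where along the stretch each bond passes the midpoint of its change. C6-C2 reaches half of its change at 29% of the stretch of the path in which the bonds change, C9-C6 reaches half of its change at 53% of that stretch, and C9-C3 reaches half of its change at 66% of that stretch. Along the path C9-C3 lags behind C6-C2. Turning to the sequence, the blind forecast that C6-C2 would change before C9-C6 along the path holds: along the path C9-C6 lags behind C6-C2. And the shape of the whole path? The forecast that the path would run in two stages does not hold: the path runs in one stage.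

One look remains, at the far edge of the stretch, where the new bonds and the broken one can be inspected once more. There, at 100% of the stretch of the path in which the bonds change the electronic energy at B3LYP-D3(BJ)/def2-SVP in the gas phase is 17.1 kcal/mol above the complex of the two partners, with C9-C3 at 1.82 Å (bond order 0.88), C6-C2 at 1.51 Å (0.95), C9-C6 at 2.47 Å (0.03). The point at 100% of that stretch is not the path's end: its energy stands 24.3 kcal/mol above the minimum at the product end of the path. The calculation gives a reaction energy of -7.2 kcal/mol in electronic energy between the minima at the two ends of the path at B3LYP-D3(BJ)/def2-SVP in the gas phase.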